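How high is the barrier for taking this allyl chain from the oxygen onto the ring, and how far does that number differ from one level of theory to the next?

Good question, and let us begin with the drawing, `c1c[c:4](C2CCC2)[cH:11][cH:2][c:7]1[O:1][CH2:3][CH:6]=[CH2:9]>>C1=C[C:4](C2CCC2)=[CH:11][C@@H:2]([CH2:9][CH:6]=[CH2:3])[C:7]1=[O:1]`. On the left, C7 of the six-membered ring carries O1, and O1 carries a chain of three carbons: C3 next to the oxygen, then C6, then C9 at the end, with a double bond between C6 and C9. C2, a ring neighbour of C7, carries a hydrogen. C11 stands next to C2, and C4, the next ring atom along, carries the cyclobutyl group.

Now look at the right side. C2 carries the chain, joined through C9, and O1 stands on C7 with nothing else attached. Reading the two sides against each other, C2-C9 forms and O1-C3 breaks. C7-O1 rises to a double bond, C3-C6 rises to a double bond, C6-C9 drops to a single bond, and C2-C7 drops to a single bond. Inside the ring, C2-C11 drops to a single bond and C11-C4 rises to a double bond.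

As drawn, from left to right, this step is a Claisen-type [3,3]-sigmatropic rearrangement of an allyl vinyl or allyl aryl ether, sulfide or amine.

The saddle point of this step and the minima on both sides were optimised at B3LYP-D3(BJ)/def2-SVP in the gas phase. At that saddle point, six of the eight labelled atoms form a ring, and a bond that changes lies outside it. The six lie roughly as in the boat form of cyclohexane, not as in its chair form. Every other level is a single point on those geometries.

Two things are open. What does going to each single-point level do to the barrier? And what is the barrier at each level? Let us fix the terms: energies are given in electronic energy at B3LYP-D3(BJ)/def2-SVP in the gas phase and a barrier is counted from the reactant at its lowest located minimum, unless something else is named.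

Take the three single-point levels in turn. From B3LYP-D3(BJ)/def2-SVP to M06-2X/6-311+G(d,p)//B3LYP-D3(BJ)/def2-SVP the barrier, counted from the reactant at its lowest located minimum, rises by 7.1 kcal/mol; both barriers are in electronic energy in the gas phase. Next in the row stands the second: from B3LYP-D3(BJ)/def2-SVP to PBE0-D3(BJ)/def2-TZVP//B3LYP-D3(BJ)/def2-SVP the barrier, counted from the reactant at its lowest located minimum, rises by 2.0 kcal/mol; both barriers are in electronic energy in the gas phase. The third completes the row: from B3LYP-D3(BJ)/def2-SVP to ωB97X-D/def2-TZVP//B3LYP-D3(BJ)/def2-SVP the barrier, counted from the reactant at its lowest located minimum, rises by 6.6 kcal/mol; both barriers are in electronic energy in the gas phase.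

And the barriers themselves, in the same order? With the saddle point and the minima on both sides kept as optimised at B3LYP-D3(BJ)/def2-SVP, the barrier in electronic energy above the reactant at its lowest located minimum in the gas phase comes to 37.8 kcal/mol at B3LYP-D3(BJ)/def2-SVP, 44.9 kcal/mol at M06-2X/6-311+G(d,p), 39.8 kcal/mol at PBE0-D3(BJ)/def2-TZVP and 44.4 kcal/mol at ωB97X-D/def2-TZVP.

Now the reaction energies. For the step as drawn, the calculation has a 9.9 kcal/mol reaction energy in electronic energy between the reactant and the product, each at its lowest located minimum at B3LYP-D3(BJ)/def2-SVP in the gas phase. Beside it stands a 9.8 kcal/mol reaction energy in electronic energy between the reactant and the product, each at its lowest located minimum at M06-2X/6-311+G(d,p)//B3LYP-D3(BJ)/def2-SVP in the gas phase. Next comes a 9.0 kcal/mol reaction energy in electronic energy between the reactant and the product, each at its lowest located minimum at PBE0-D3(BJ)/def2-TZVP//B3LYP-D3(BJ)/def2-SVP in the gas phase. The row ends with a 7.7 kcal/mol reaction energy in electronic energy between the reactant and the product, each at its lowest located minimum at ωB97X-D/def2-TZVP//B3LYP-D3(BJ)/def2-SVP in the gas phase.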